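What could the forecaster see, and what not? It had the two reactants `[OH:4][CH3:1]` and `CC(C)[CH:6]=[O:7]`, the two products `[O:4]=[CH2:1]` and `CC(C)[CH2:6][OH:7]`, and the list of bonds that change. It had no energy, no length and no bond order of the calculation.

What do the drawn structures say by themselves? C1-H1 breaks and C6-H1 forms, so H1 belongs to C1 in the reactant and to C6 in the product. O4-H4 breaks and O7-H4 forms, so H4 changes from one oxygen to the other. C1-O4 rises to a double bond, and C6-O7 drops to a single bond. At the transition state the reacting atoms form a ring of six atoms.

How did the forecaster reason toward the barrier? The forecaster reasoned that nothing is present to polarise the carbonyl group, and it took a thermoneutral parent case as its reference, as it thought. It expected the reaction to cost energy, and it expected a share of that cost to be added to the reference value. The attraction between the two partners should, in the forecaster's view, take a little off again.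

How did it reason toward the two lengths? The forecaster judged the two carbon ends to be nearly alike, so H1 should sit close to the middle between C1 and C6. It expected a slight shift toward C6 because it thought the step costs energy. For H4 the forecaster pictured a proton roughly shared between the two oxygens, and it expected H4 to stand slightly beyond the middle.

What position did it assign to the transition state? The forecaster argued that the expected energy cost was small and that both hydrogens should stand near the middle of their transfer.

The RGD1 data set reports no path followed from this saddle point at a DFT level; it assigned the saddle point to this reaction with a trained classifier. The saddle point and the energies are the set's: electronic energies at B3LYP-D3/TZVP in the gas phase, each side as the set optimised it, each molecule on its own. Ours, at B3LYP-D3(BJ)/def2-SVP on the set's geometries, are the bond orders (Wiberg, IAO basis) and the IAO charges.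

Where is H1 at the saddle point? The optimised structure has C1-H1 at 1.34 Å at the transition state and C6-H1 at 1.35 Å. On the breaking bond of this pair, the forecast of 1.36 Å for C1-H1 was 0.02 Å too long, which counts as a hit.

Where is H4? The same structure shows O4-H4 at 1.23 Å and O7-H4 at 1.17 Å. The forecast of 1.22 Å for O4-H4 was 0.01 Å too short, which counts as a hit.

How far has each bond come? For the bonds to H1: C1-H1 has made 50% of its change in bond order, and C6-H1 has made 49% of its change in bond order. For the bonds to H4: O4-H4 has made 54% of its change in bond order, and O7-H4 has made 54% of its change in bond order. The two carbon-oxygen bonds stand beside them with a C1-O4 bond order of 1.35 and a C6-O7 bond order of 1.30. On average the four forming and breaking bonds stand at 52% of their change in bond order. As to the position, the blind forecast that the transition state would be central holds: the transition state is central.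

How do the two sides compare in energy? The calculation finds a 5.7 kcal/mol reaction energy. For the way back there is a reverse barrier above the separate products that comes to 21.3 kcal/mol.

How high is the saddle point? The forward direction has a 27.0 kcal/mol barrier above the separate reactants. For this energy, the blind forecast of 28.0 kcal/mol for the barrier was 1.0 kcal/mol too high, which counts as a hit.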